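The six-membered ring of `N#CC[C:6]1=[C:8](C(F)(F)F)[CH2:3][O:4][C:7](=O)[CH2:5]1` carries its two substituents on the ring double bond: a cyanomethyl group on C6 and a trifluoromethyl group on C8. Next to that double bond stand two methylene groups, C3 on C8 and C5 on C6. C3 is bound to the ring oxygen O4, and C5 to the carbonyl carbon C7, which closes the ring through O4. The step as drawn is `N#CC[C:6]1=[C:8](C(F)(F)F)[CH2:3][O:4][C:7](=O)[CH2:5]1>>N#CC[C:6]([C:8](C(F)(F)F)=[CH2:3])=[CH2:5].O=[C:7]=[O:4]`.

As drawn, from left to right, this step is a retro-hetero-Diels-Alder loss of carbon dioxide from a 3,6-dihydro-2-pyranone to a diene. The drawing names the bonds that change. C5-C7 and C3-O4 break, so the ring opens and the carbonyl carbon leaves with O4. C5-C6 and C8-C3 rise to double bonds, C6-C8 drops to a single bond, and O4-C7 rises to a double bond in the departing `O=C=O`. The remaining fragment is the diene `C=C(CC#N)C(=C)C(F)(F)F`, with the cyanomethyl and trifluoromethyl groups on its two inner carbons.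

How high is the barrier at this saddle point, and how far does that number differ from level to level? The saddle point and the minima on both sides were optimised at B3LYP-D3(BJ)/def2-SVP, and every other level is a single point on those geometries. Barriers are counted from the reactant at its lowest located minimum; unless something else is named they are given in electronic energy, in the gas phase, at B3LYP-D3(BJ)/def2-SVP.

The shifts come ahead of the barriers. The opening pair of levels shares one functional and differs in basis set. Set against B3LYP-D3(BJ)/def2-SVP, M06-2X/6-311+G(d,p)//B3LYP-D3(BJ)/def2-SVP raises the barrier, counted from the reactant at its lowest located minimum, by 5.8 kcal/mol, both in electronic energy in the gas phase. For the second member of that pair, set against B3LYP-D3(BJ)/def2-SVP, M06-2X/6-31G(d)//B3LYP-D3(BJ)/def2-SVP raises the barrier, counted from the reactant at its lowest located minimum, by 8.4 kcal/mol, both in electronic energy in the gas phase. The next pair is built in the same way, with another functional. Set against B3LYP-D3(BJ)/def2-SVP, PBE0-D3(BJ)/def2-SVP//B3LYP-D3(BJ)/def2-SVP raises the barrier, counted from the reactant at its lowest located minimum, by 5.3 kcal/mol, both in electronic energy in the gas phase. For the last level, set against B3LYP-D3(BJ)/def2-SVP, PBE0-D3(BJ)/def2-TZVP//B3LYP-D3(BJ)/def2-SVP raises the barrier, counted from the reactant at its lowest located minimum, by 3.0 kcal/mol, both in electronic energy in the gas phase.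

Now the barriers themselves, in the same order of levels. On the geometries optimised at B3LYP-D3(BJ)/def2-SVP, the saddle point's and those of the minima on both sides, the barrier in electronic energy above the reactant at its lowest located minimum in the gas phase comes to 40.3 kcal/mol at B3LYP-D3(BJ)/def2-SVP, 46.1 kcal/mol at M06-2X/6-311+G(d,p), 48.7 kcal/mol at M06-2X/6-31G(d), 45.6 kcal/mol at PBE0-D3(BJ)/def2-SVP and 43.3 kcal/mol at PBE0-D3(BJ)/def2-TZVP.

What separates the two sides of the step once the products have moved apart? The calculation finds a reaction energy of 2.0 kcal/mol in electronic energy between the separate, relaxed molecules of the two sides at B3LYP-D3(BJ)/def2-SVP in the gas phase. In the order used above, next comes a reaction energy of -0.2 kcal/mol in electronic energy between the separate, relaxed molecules of the two sides at M06-2X/6-311+G(d,p)//B3LYP-D3(BJ)/def2-SVP in the gas phase, and then a reaction energy of 6.0 kcal/mol in electronic energy between the separate, relaxed molecules of the two sides at M06-2X/6-31G(d)//B3LYP-D3(BJ)/def2-SVP in the gas phase. The remaining pair of levels gives a reaction energy of 9.1 kcal/mol in electronic energy between the separate, relaxed molecules of the two sides at PBE0-D3(BJ)/def2-SVP//B3LYP-D3(BJ)/def2-SVP in the gas phase and a reaction energy of 3.7 kcal/mol in electronic energy between the separate, relaxed molecules of the two sides at PBE0-D3(BJ)/def2-TZVP//B3LYP-D3(BJ)/def2-SVP in the gas phase.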